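`FC(F)(F)[C:1]#[N+:4][S-:7].C[CH:5]=[O:3]`

A trifluoromethyl group sits on C1 of `FC(F)(F)[C:1]#[N+:4][S-:7]`, a chain in which C1 is triple-bonded to N4 and N4 is bonded to S7, with a formal positive charge on N4 and a formal negative charge on S7. The partner is acetaldehyde, `C[CH:5]=[O:3]`, in which C5 carries a methyl group and a hydrogen and is double-bonded to O3. With its labels, the whole reaction is `FC(F)(F)[C:1]#[N+:4][S-:7].C[CH:5]=[O:3]>>C[C@@H:5]1[C:1](C(F)(F)F)=[N:4][S:7][O:3]1`. As drawn, from left to right, this step is a 1,3-dipolar cycloaddition of a nitrile sulfide to a carbonyl group. This way round is one of two ways in which these two partners could add; calculation alone does not settle which way such partners take in an experiment. The product side holds a single molecule, `C[C@H:5]1[O:3][S:7][N:4]=[C:1]1C(F)(F)F`, a five-membered ring of two carbons, one nitrogen, one sulfur and one oxygen. Two bonds form: C1-C5 joins the nitrile carbon to the former carbonyl carbon, and S7-O3 joins sulfur to oxygen. C5-O3 drops to a single bond, and C1-N4, triple on the left, is a double bond on the right. No pair of bonded atoms comes apart. C5 bears four different substituents in the product, namely methyl, hydrogen, O3 and C1, and the product is drawn as one configuration at that centre. Neither N4 nor S7 bears a formal charge in the product. A reaction energy is the difference between the separate, relaxed molecules of the two sides; only the level of the energy changes: the geometries are those of B3LYP-D3(BJ)/def2-SVP; the energies are electronic, in the gas phase. At B3LYP-D3(BJ)/def2-SVP this step's reaction energy is -24.1 kcal/mol; at ωB97M-V/def2-TZVP it is -36.3 kcal/mol: the reaction energy shifts by -12.2 kcal/mol. For this class (63 counted steps), the same change of level shifts the reaction energy by -8.3 kcal/mol in the median, by -10.0 kcal/mol to -6.9 kcal/mol in eight of ten; this step is not among those counted; it lies under that span. For a further step of this class, the estimate of the reaction energy at ωB97M-V/def2-TZVP is the value at B3LYP-D3(BJ)/def2-SVP less 8.3 kcal/mol, with a margin of 1.7 kcal/mol, as far as that span reaches from the median; the margin tells how well the one level can stand in for the other in this class, not how accurate either is. This step by the rule: -24.1 kcal/mol less 8.3 kcal/mol comes to -32.4 kcal/mol; the value computed at ωB97M-V/def2-TZVP is -36.3 kcal/mol, 3.9 kcal/mol away, outside the margin.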